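The methoxymethyl member is `C[B:1](C)[O:7][CH:4]=[CH2:3].COC[CH:8]=[O:2]>>COC[C@@H:8]([CH2:3][CH:4]=[O:7])[O:2][B:1](C)C`, and the methyl member is `C[B:1](C)[O:7][CH:4]=[CH2:3].C[CH:8]=[O:2]>>C[B:1](C)[O:2][C@H:8](C)[CH2:3][CH:4]=[O:7]`. The two reactions shown share their class: either one, taken from left to right as drawn, is an aldol addition of a boron enolate to an aldehyde over a ring of six in which boron passes from the enolate's oxygen to the aldehyde's.

Both members start from one boron enolate, `C[B:1](C)[O:7][CH:4]=[CH2:3]`, in which B1 carries two methyl groups and O7, and O7 is joined to C4 of the double bond C3-C4. The second molecule on the left-hand side is an aldehyde with O2 double-bonded to C8: `COC[CH:8]=[O:2]` in the methoxymethyl member and `C[CH:8]=[O:2]` in the methyl member. The right-hand side of each reaction is a single molecule, `COC[C@@H:8]([CH2:3][CH:4]=[O:7])[O:2][B:1](C)C` for the methoxymethyl member and `C[B:1](C)[O:2][C@H:8](C)[CH2:3][CH:4]=[O:7]` for the methyl member. In both, two bonds are new on the right-hand side: C3-C8 forms, joining the two molecules through carbon, and B1-O2 forms, placing boron with its two methyl groups on O2. O7-B1 breaks. C4-O7 rises to a double bond, so C4 and O7 make up the aldehyde group of the product. C3-C4 drops to a single bond, and O2-C8 drops to a single bond. The one group that changes is the substituent on C8: a methyl group in the methyl member, a methoxymethyl group in the methoxymethyl member. On each side it sits directly on C8, an atom whose bonds change. The oxygen of the methoxymethyl group stands one carbon away from C8, outside the atoms whose bonds change.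

The four numbers rest on the structures optimised at B3LYP-D3(BJ)/def2-SVP; which member has the lower, that is the more negative, reaction energy is said only for differences above 1.0 kcal/mol; one definition serves both members: right-hand side less left-hand side, taken between the separate, relaxed molecules of the two sides; neither the kind of energy nor the medium changes: each number is an electronic reaction energy in the gas phase. At B3LYP-D3(BJ)/def2-SVP the methoxymethyl member shows a reaction energy of -31.5 kcal/mol, the methyl member one of -28.0 kcal/mol: a difference of 3.5 kcal/mol, and the methoxymethyl member lies lower. For the reaction energy at ωB97M-V/def2-TZVP the calculation returns -30.1 kcal/mol for the methoxymethyl member and -26.6 kcal/mol for the methyl member: a difference of 3.5 kcal/mol, and the methoxymethyl member lies lower. The methyl member's reaction energy less the methoxymethyl member's equals the energy of an exchange on paper, in which the methyl member's reaction runs forwards and the methoxymethyl member's backwards. Putting ωB97M-V/def2-TZVP in place of B3LYP-D3(BJ)/def2-SVP shifts the methoxymethyl member's reaction energy by +1.4 kcal/mol and the methyl member's by +1.4 kcal/mol; the difference is +3.5 kcal/mol both times: unchanged to the tenth. Within the class (43 counted pairs from 38 reactions), signs aside, the median is 1.4 kcal/mol for a reaction energy's shift and 0.3 kcal/mol for a difference's change, and 0.8 kcal/mol bounds the change in eight pairs out of ten; 29 pairs can be ranked at B3LYP-D3(BJ)/def2-SVP, and at ωB97M-V/def2-TZVP the ranking is unchanged in 27, reversed in none and lost, as too close, in 2; this pair is one of the pairs counted for the class. In the case of one more pair from this class, the difference at ωB97M-V/def2-TZVP can be put equal to the one at B3LYP-D3(BJ)/def2-SVP, a rule that is off by 0.8 kcal/mol or less eight times out of ten; of the 29 ranked pairs the ranking survives in 27; single reaction energies are shifted at least twice as much, 1.4 kcal/mol against 0.3 kcal/mol in the median; the accuracy of either level is not what these counts test. The rule holds exactly here: the difference is the same to the tenth at both settings; the ranking is the same both times: the methoxymethyl member lies lower at B3LYP-D3(BJ)/def2-SVP and at ωB97M-V/def2-TZVP.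

How often such an estimate holds was counted on some computed cases of the class; for further cases it may hold less often.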